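`Clc1ccc([N:1]=[N+:2]=[N-:8])cc1.COC[CH:5]=[CH2:4]`

Let us put both reactions on the board and read what is drawn. The alkene partner is the same each time, `[CH2:4]=[CH:5]COC`, with a methoxymethyl arm on C5 and a bare methylene end at C4. The other partner is an azide, N1, N2 and N8 in a row, and the one thing we change is the group on N1: a 4-chlorophenyl ring in `[N-:8]=[N+:2]=[N:1]c1ccc(Cl)cc1`, a tert-butyl group in `CC(C)(C)[N:1]=[N+:2]=[N-:8]`. The changed group sits directly on an atom that gets a new bond. N1-C5 forms and N8-C4 forms, and the product `COC[C@H:5]1[CH2:4][N:8]=[N:2][N:1]1c1ccc(Cl)cc1` carries a ring of five atoms in which the group on N1 and the arm on C5 are neighbours.

What would one say from the structures alone? The forecaster reasoned that the flat aryl ring would pull electron density out of the azide and help it accept density from the allyl ether. It also expected the planar ring to keep out of the way of the methoxymethyl arm. The forecaster thought the tert-butyl group would do the opposite, donating into the azide and pressing against that arm just where N1 must reach C5. The forecaster expected the aryl azide to have the lower barrier, and it expected the contact at N1-C5 to supply the main part of the gap.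

Before any energy goes on the board, our convention: the level is ωB97M-V/def2-TZVP//B3LYP-D3(BJ)/def2-SVP in the gas phase and the energies are given in electronic energy, unless something else is named; a barrier is counted from the separated molecules. As to which member: the blind forecast that the 4-chlorophenyl member would have the lower barrier holds: the barrier in electronic energy above the separated molecules at ωB97M-V/def2-TZVP//B3LYP-D3(BJ)/def2-SVP in the gas phase for the 4-chlorophenyl member, 16.6 kcal/mol, is lower than that for the tert-butyl member, 19.5 kcal/mol. From one member to the other, the barrier in electronic energy above the separated molecules at ωB97M-V/def2-TZVP//B3LYP-D3(BJ)/def2-SVP in the gas phase of the 4-chlorophenyl member lies 2.9 kcal/mol below that of the tert-butyl member. The blind forecast of 2.0 kcal/mol for the gap by which the 4-chlorophenyl member would lie below the other, both barriers taken in electronic energy above the separated molecules at ωB97M-V/def2-TZVP//B3LYP-D3(BJ)/def2-SVP in the gas phase, came out 0.9 kcal/mol too small, which counts as a hit.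

Now we look at the two saddle points, each with its five reacting atoms in a ring. The group stands on N1. The bond we ask about at the start is N1-C5, and in the optimised structures N1-C5 at the transition state of the 4-chlorophenyl member, 2.21 Å, is longer than that bond at the transition state of the tert-butyl member, 2.17 Å. Within the aryl member, N1-C5 at the transition state of the 4-chlorophenyl member, 2.21 Å, is longer than N8-C4, 2.08 Å. Within the alkyl member, N8-C4 at the transition state of the tert-butyl member, 2.08 Å, is shorter than N1-C5, 2.17 Å. For how far the bonds have come we need one more convention: bond orders are Wiberg bond orders in the IAO basis, at B3LYP-D3(BJ)/def2-SVP. On that footing the two members are about the same in the N8-C4 distance, the share of its change in bond order that N1-C5 has made and the share of its change in bond order that N8-C4 has made, all at the transition state, and the transition state is early in both members. Where does each step end? The calculation finds that the reaction energy in electronic energy between the separate, relaxed molecules of the two sides at ωB97M-V/def2-TZVP//B3LYP-D3(BJ)/def2-SVP in the gas phase for the tert-butyl member, -29.5 kcal/mol, is higher than that for the 4-chlorophenyl member, -32.2 kcal/mol. We close with the level of the geometries themselves, where the barrier in electronic energy above the separated molecules at B3LYP-D3(BJ)/def2-SVP in the gas phase for the tert-butyl member, 12.3 kcal/mol, is higher than that for the 4-chlorophenyl member, 10.2 kcal/mol.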